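One bond has to be made and one has to be broken in `C[C:4](=[S:7])[O:8][c:3]1ccc(-c2cccc(C#N)c2)cc1>>C[C:4]([S:7][c:3]1ccc(-c2cccc(C#N)c2)cc1)=[O:8]`: C3-S7 forms and C3-O8 breaks. C3 is a carbon of a benzene ring, and O8 and S7 both stay attached to C4, the carbon that carries the methyl group. In the same step, O8-C4 rises to a double bond and C4-S7 drops to a single bond. All seven members share these four reacting atoms, C3, O8, C4 and S7, and the bonds between them.

The members differ in one place only: the group on the ring carbon para to C3. Five members carry a second benzene ring there, bonded directly through carbon, and they are told apart by what stands on that ring. The 3-cyanophenyl member has a cyano group at a meta position, and the 3,5-difluorophenyl member has a fluorine atom at each meta position. The 4-bromophenyl member has its bromine at the para position, and the 2-chlorophenyl member has its chlorine at an ortho position. In the pentafluorophenyl member, five fluorine atoms occupy all the free positions of that ring. The phenoxy member, `CC(=S)Oc1ccc(Oc2ccccc2)cc1`, places an oxygen atom between its two benzene rings. The cyclopropyl member, `CC(=S)Oc1ccc(C2CC2)cc1`, carries a three-membered carbon ring in that place.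

How high is the barrier to this exchange of oxygen for sulfur at the ring, and how much does it respond to the group? Unless the sentence names something else, read every energy as electronic energy at ωB97M-V/def2-TZVP on geometries from B3LYP-D3(BJ)/def2-SVP in the gas phase and every barrier as measured from the reactant at its lowest located minimum. For the phenoxy and 3-cyanophenyl members, the barrier in electronic energy above the reactant at its lowest located minimum at ωB97M-V/def2-TZVP//B3LYP-D3(BJ)/def2-SVP in the gas phase for the phenoxy member, 44.9 kcal/mol, is higher than that for the 3-cyanophenyl member, 43.2 kcal/mol. Among the rings that bear bromine or fluorine, the barrier in electronic energy above the reactant at its lowest located minimum at ωB97M-V/def2-TZVP//B3LYP-D3(BJ)/def2-SVP in the gas phase for the 4-bromophenyl member, 43.7 kcal/mol, and that for the pentafluorophenyl member, 42.7 kcal/mol, are about the same. With fluorine at the meta positions and chlorine at an ortho position, the barrier in electronic energy above the reactant at its lowest located minimum at ωB97M-V/def2-TZVP//B3LYP-D3(BJ)/def2-SVP in the gas phase for the 3,5-difluorophenyl member, 43.3 kcal/mol, and that for the 2-chlorophenyl member, 43.9 kcal/mol, are about the same. The cyclopropyl member, with its three-membered ring, comes out with a barrier of 44.9 kcal/mol in electronic energy above the reactant at its lowest located minimum at ωB97M-V/def2-TZVP//B3LYP-D3(BJ)/def2-SVP in the gas phase for the cyclopropyl member. Over the whole set the calculation gives a range of 2.2 kcal/mol between the lowest and the highest value of the barrier in electronic energy above the reactant at its lowest located minimum at ωB97M-V/def2-TZVP//B3LYP-D3(BJ)/def2-SVP in the gas phase in the series.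

Which other quantity changes from member to member along with the barrier? The reaction energy comes up for inspection now. In rising order of the reaction energy in electronic energy between the reactant and the product, each at its lowest located minimum at ωB97M-V/def2-TZVP//B3LYP-D3(BJ)/def2-SVP in the gas phase: the phenoxy member, -12.6 kcal/mol, and the cyclopropyl member, -12.4 kcal/mol, and the 3,5-difluorophenyl member, -12.1 kcal/mol, and the 3-cyanophenyl member, -12.1 kcal/mol, and the 4-bromophenyl member, -12.1 kcal/mol, and the pentafluorophenyl member, -12.0 kcal/mol, and the 2-chlorophenyl member, -11.9 kcal/mol, about the same.

The next quantities belong to the transition state. Bond orders are Wiberg bond orders in the IAO basis, at B3LYP-D3(BJ)/def2-SVP. Where does the saddle point lie along the path? The transition state is central in all seven members. How far have the two bonds at C3 come in a single member? C3-S7 stands at 52% of its change in bond order at the transition state of the phenoxy member, and C3-O8 stands at 55% of its change in bond order. C3-O8 and C3-S7 are about equally far along at the transition state of the phenoxy member.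

What do the distances at C3 look like in two members with different groups? The optimised saddle point of the pentafluorophenyl member has C3-S7 at 2.27 Å and C3-O8 at 1.85 Å at the transition state of the pentafluorophenyl member, and that of the cyclopropyl member has C3-S7 at 2.31 Å and C3-O8 at 1.88 Å at the transition state of the cyclopropyl member. How evenly do the bonds change in these same two members? The pentafluorophenyl member has a synchronicity of 1.00 at the transition state of the pentafluorophenyl member, and the cyclopropyl member has a synchronicity of 0.96 at the transition state of the cyclopropyl member.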